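Which bonds have to be made and broken in `Clc1cccc(-c2cccc[n:1]2)c1.C[C:9](=[O:6])[O:7][OH:3]>>Clc1cccc(-c2cccc[n+:1]2[O-:3])c1.C[C:9]([OH:6])=[O:7]`, and what stands on each side once they have?

N1-O3 and H3-O6 are the two new bonds on the product side, and O3-H3 and O3-O7 are the two that are gone. As drawn, from left to right, this step is an oxidation of a pyridine at nitrogen to its N-oxide by a peracid.

Let us take the molecules one at a time, starting on the left. The molecule `Clc1cccc(-c2cccc[n:1]2)c1` consists of two six-membered rings joined by a single bond: one is a pyridine, the other a benzene ring with a chlorine meta to the link. N1 stands in the pyridine ring with a carbon on each side, and one of those two carbons carries the chlorophenyl ring. On this side N1 has two neighbours and no formal charge.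

Its partner `C[C:9](=[O:6])[O:7][OH:3]` is peracetic acid. C9 carries a methyl group, a double bond to O6 and a single bond to O7. O7 is joined to O3, and O3 carries H3, the end of the chain.

On the right, `[O-:3][n+:1]1ccccc1-c1cccc(Cl)c1` has O3 on N1 as a third neighbour. N1 now bears a formal positive charge and O3 a formal negative charge, and O3 has N1 as its one partner, which leaves the molecule neutral overall.

The other product, `C[C:9](=[O:7])[OH:6]`, is acetic acid. H3 passes from O3 to O6, while O3 leaves O7 for N1. O7-C9 rises to a double bond and C9-O6 drops to a single bond, with O6 now the hydroxyl oxygen and O7 the carbonyl oxygen.

The comparison is of electronic energies in the gas phase; the geometries come from B3LYP-D3(BJ)/def2-SVP and stay the same at both levels; a reaction energy is the difference between the separate, relaxed molecules of the two sides. For this step the calculation gives a reaction energy of -23.3 kcal/mol at B3LYP-D3(BJ)/def2-SVP and of -22.5 kcal/mol at B3LYP-D3(BJ)/def2-TZVP: the reaction energy shifts by +0.8 kcal/mol. Among the 58 steps counted for this class, the shift has its median at +0.9 kcal/mol; +0.8 kcal/mol to +1.5 kcal/mol holds eight of ten; this step, one of those counted, lies at the lower end of that span. For a further step in this class, add 0.9 kcal/mol to the value at B3LYP-D3(BJ)/def2-SVP, and the result estimates its reaction energy at B3LYP-D3(BJ)/def2-TZVP, give or take 0.6 kcal/mol (how far the span above reaches from its median); it is the shift's spread that the margin measures: how near either level comes to the true value is another matter. Applied to this step, the rule turns -23.3 kcal/mol into -22.4 kcal/mol (plus 0.9 kcal/mol); the calculation at B3LYP-D3(BJ)/def2-TZVP has -22.5 kcal/mol, a gap of 0.1 kcal/mol, inside the margin.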